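The groups at the reacting atoms can be read from the reactant, `COC[C@@]1(C(=O)OC)C[C@@H:8]2[N:7]=[N:9][C@@:5]1(C)[N:4]=[N:6]2`. C5 is a bridgehead carbon and carries a methyl group; C8 is the other bridgehead and carries a hydrogen. Next to C5 stands a quaternary ring carbon that bears a methoxymethyl group and a methyl ester group, and next to C8 stands a methylene. Three bridges of two atoms each join C5 to C8: N4 and N6, linked by a double bond; N9 and N7, also linked by a double bond; and the quaternary carbon with the methylene. In the nitrogen bridges, N4 and N9 stand on C5, and N6 and N7 stand on C8. The step as drawn is `COC[C@@]1(C(=O)OC)C[C@@H:8]2[N:7]=[N:9][C@@:5]1(C)[N:4]=[N:6]2>>COC[C@@]1(C(=O)OC)C[CH:8]=[N:7][N:9]=[C:5]1C.[N:6]#[N:4]`. As drawn, from left to right, this step is a retro-Diels-Alder loss of dinitrogen from the bicyclic adduct of an azine and an alkene. Two bonds break, C5-N4 and N6-C8, and the bridge of N4 and N6 leaves as dinitrogen, `[N:6]#[N:4]`. The N4-N6 bond rises to a triple bond. What remains is a single six-membered ring, `COC[C@@]1(C(=O)OC)C[CH:8]=[N:7][N:9]=[C:5]1C`. In it, C5-N9 rises to a double bond, C8-N7 rises to a double bond, and N7-N9 drops to a single bond. C5 now has three neighbours, the methyl carbon, the quaternary carbon and N9; C8 has the hydrogen, the methylene carbon and N7. Neither C5 nor C8 is a stereocentre in the product, and both are in the reactant. Electronic energies in the gas phase, barriers from the reactant at its lowest located minimum; both levels on geometries from B3LYP-D3(BJ)/def2-SVP. This step's barrier reads 12.1 kcal/mol at M06-2X/def2-TZVP and 13.9 kcal/mol at ωB97M-V/def2-TZVP, a move by +1.8 kcal/mol. That move has a median of +1.3 kcal/mol in its class (376 steps computed alike) and runs from +1.2 kcal/mol to +1.5 kcal/mol in eight of ten: this step lies over the upper end of that span. For a next step of this class computed alike, add the class's median to its barrier at M06-2X/def2-TZVP and allow 0.2 kcal/mol either way for the barrier at ωB97M-V/def2-TZVP: it held in eight of ten or more of these steps. This step itself: 12.1 kcal/mol at M06-2X/def2-TZVP against 13.9 kcal/mol at ωB97M-V/def2-TZVP, 1.8 kcal/mol apart; with the median added 13.4 kcal/mol, 0.5 kcal/mol apart: outside the allowance. This step is one of the 376 steps counted.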